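`C/[N+:4]([CH2-:8])=[CH:2]\C#N.C[C:7]#[C:9]C(F)(F)F`

I start with the bonds. C2-C9 forms. C8-C7 forms. Those are the two new bonds, and I write them down against the whole step: `C/[N+:4]([CH2-:8])=[CH:2]\C#N.C[C:7]#[C:9]C(F)(F)F>>C[N:4]1[CH2:8][C:7](C)=[C:9](C(F)(F)F)[C@H:2]1C#N`.

Now the partners. One is `C/[N+:4]([CH2-:8])=[CH:2]\C#N`. N4 carries the positive charge, a methyl group, and the two carbons C8 and C2. C8 is the methylene end with the negative charge. C2 carries one hydrogen and the cyano group. The other partner is `C[C:7]#[C:9]C(F)(F)F`. C7 bears a methyl group. C9 bears the trifluoromethyl group. The two are joined by a triple bond.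

I connect them. C2 goes to C9, C8 goes to C7. The chain C8, N4, C2 was already there, and so was C9-C7, which drops to a double bond, while C2-N4 drops to a single bond. So a ring closes, and in the drawn product `C[C:7]1=[C:9](C(F)(F)F)[C@@H:2](C#N)[N:4](C)[CH2:8]1` it has five members. The formal charges on N4 and C8 are gone in that drawing. The cyano carbon C2 ends up next to the carbon with the trifluoromethyl group.

Next I need energies, and a convention for them. I fix it now: unless something else is named, an energy here is an electronic energy at B3LYP-D3(BJ)/def2-SVP in the gas phase, and a barrier is counted from the complex of the two partners. The saddle point and the minima on both sides were optimised at B3LYP-D3(BJ)/def2-SVP. Every other level is a single point on those structures.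

What is open? How high is the barrier at the level of the geometries? What does each of the other levels make of it? Which way does each shift go, and by how much?

I take the barriers one level after another. At the geometries' own level the calculation finds a barrier of 4.1 kcal/mol in electronic energy above the complex of the two partners at B3LYP-D3(BJ)/def2-SVP in the gas phase. With the other basis set I get a barrier of 3.7 kcal/mol in electronic energy above the complex of the two partners at B3LYP-D3(BJ)/6-31G(d)//B3LYP-D3(BJ)/def2-SVP in the gas phase. Next I note a barrier of 6.5 kcal/mol in electronic energy above the complex of the two partners at B3LYP/def2-SVP//B3LYP-D3(BJ)/def2-SVP in the gas phase. Then comes a barrier of 6.1 kcal/mol in electronic energy above the complex of the two partners at B3LYP/6-31G(d)//B3LYP-D3(BJ)/def2-SVP in the gas phase. The remaining level yields a barrier of 5.1 kcal/mol in electronic energy above the complex of the two partners at ωB97X-D/def2-SVP//B3LYP-D3(BJ)/def2-SVP in the gas phase.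

Now the reaction energy. I keep this one to the geometries' own level, where the computed value is a -64.6 kcal/mol reaction energy in electronic energy between the minima at the two ends of the path at B3LYP-D3(BJ)/def2-SVP in the gas phase.

Now the shifts against that level, in the same order. Going from B3LYP-D3(BJ)/def2-SVP to B3LYP-D3(BJ)/6-31G(d)//B3LYP-D3(BJ)/def2-SVP, in electronic energy in the gas phase, moves the barrier, counted from the complex of the two partners, by 0.4 kcal/mol, which counts as about the same. Going from B3LYP-D3(BJ)/def2-SVP to B3LYP/6-31G(d)//B3LYP-D3(BJ)/def2-SVP, in electronic energy in the gas phase, raises the barrier, counted from the complex of the two partners, by 2.0 kcal/mol. The dispersion term has an entry of its own: at B3LYP-D3(BJ)/def2-SVP, in electronic energy, the D3(BJ) dispersion term lowers the barrier, counted from the complex of the two partners, by 2.4 kcal/mol.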